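`[Cl-:8].C/C=C/[CH2:6][Br:2]`

Two bonds are at stake here, and I name them at the outset. Cl8-C6 forms. C6-Br2 breaks. Nothing else in the drawn structures is touched.

Let me set the pieces on the board. The whole change is `[Cl-:8].C/C=C/[CH2:6][Br:2]>>C/C=C/[CH2:6][Cl:8].[Br-:2]`. One partner is a bare chloride ion, `[Cl-:8]`, carrying the negative charge. The other is `C/C=C/[CH2:6][Br:2]`, a four-carbon chain with a methyl end, a double bond of fixed geometry in the middle, and a methylene end. That methylene carbon is C6, and it holds Br2. On the product side I read `C/C=C/[CH2:6][Cl:8]` and `[Br-:2]`. The chain is the same and the double bond is drawn as it was. The halogen on C6 has been swapped, and the negative charge now sits on the bromide that has left.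

So C6 is the one carbon where everything happens. It takes on Cl8 and gives up Br2.

What do I want to know? Where on the path does the transition state lie? How high is it? Do the two bonds change together, or does one run in front of the other? And where do the atoms stand near the product end?

I need conventions in place, so I fix them now. For the energies, barriers are counted from the complex of the two partners; the geometries were optimised in that medium too; unless something else is named they are given in electronic energy, in a conductor-like polarizable continuum model of acetonitrile, at B3LYP-D3(BJ)/ma-def2-SVP (with p functions on hydrogen). For the bonding measures, the charges are IAO charges and the bond orders are of Wiberg's kind, in the IAO basis.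

Now I walk the path from the reactant end. Where does the transition state lie? By the computed path, the transition state lies at 52% of the stretch of the path in which the bonds change. I take that as settled and move on.

There I look at C6 and its two halogen contacts, one on each side, and I read both lengths and both bond orders side by side. In the calculation, 52% into the stretch of the path in which the bonds change, the electronic energy at B3LYP-D3(BJ)/ma-def2-SVP (with p functions on hydrogen) in a conductor-like polarizable continuum model of acetonitrile stands at 9.9 kcal/mol above the complex of the two partners; Cl8-C6 is 2.63 Å long (bond order 0.26), C6-Br2 is 2.77 Å long (0.28).

How high is the climb, then? The path's own answer is a barrier of 9.9 kcal/mol in electronic energy above the complex of the two partners at B3LYP-D3(BJ)/ma-def2-SVP (with p functions on hydrogen) in a conductor-like polarizable continuum model of acetonitrile. A second treatment on the same geometries yields a barrier of 15.2 kcal/mol in electronic energy above the complex of the two partners at ωB97M-V/def2-TZVP//B3LYP-D3(BJ)/ma-def2-SVP (with p functions on hydrogen) in a conductor-like polarizable continuum model of acetonitrile. I keep both numbers on my pad, each under its own method.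

Next I go on toward the product end. What to look at there is again C6 and its two halogens. How long is the contact to the incoming chlorine now, and what remains between carbon and bromine? Close to the end of the stretch, 97% into the stretch of the path in which the bonds change, the electronic energy at B3LYP-D3(BJ)/ma-def2-SVP (with p functions on hydrogen) in a conductor-like polarizable continuum model of acetonitrile stands at 2.4 kcal/mol above the complex of the two partners; Cl8-C6 is 2.00 Å long (bond order 0.80), C6-Br2 is 3.26 Å long (0.03).

One question is still open, the one about sequence. Two bonds change at one carbon in one step. Do they keep pace? The computed bond orders, followed over the whole stretch, settle the matter: along the path Cl8-C6 lags behind C6-Br2.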